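The forecaster thought at once of a dipole closing onto an alkene to build a five-membered ring. The drawn structures set the scene: partner A is `[CH:7]#[N+:6][NH-:2]`, which bears N2, N6 and C7, and partner B is `[CH2:8]=[CH:1]CC(C)C`, which bears C1 and C8. In `[CH:7]#[N+:6][NH-:2]` the three heavy atoms stand in a row, with C7 at one end and N2 at the other; in `CC(C)C[CH:1]=[CH2:8]` the terminal methylene carbon is C8 and its neighbour C1 carries the isobutyl group. Two bonds must form, C7-C8 and N2-C1, and the product `CC(C)C[C@H:1]1[NH:2][N:6]=[CH:7][CH2:8]1` holds the isobutyl group on the ring carbon next to the ring nitrogen that bears hydrogen.

From there the forecaster reasoned toward the look of the saddle point. It reasoned that two new sigma bonds in place of two pi bonds should release much energy. A reaction of that kind was expected to have an early transition state, with forming bonds that would still be long. On the barrier, the forecaster argued that partner A carries no stabilising aryl group and should therefore be very reactive. The forecaster judged a plain alkyl alkene to be an acceptable partner, so that the barrier would be neither negligible nor prohibitive. On the two lengths, the forecaster assumed that the contact between the two carbon atoms would be the main bonding interaction, so that C7-C8 should be the shorter of the two at the saddle point. The forecaster thought that N2-C1 would be the longer one, since it closes at the carbon that carries the substituent.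

Geometry is the natural place for the calculation to begin. The optimised saddle point, in which the reacting atoms form a ring of five, has a single imaginary frequency of 371i cm-1, and the path has a single stage. Across the carbon-carbon contact it shows a C7-C8 distance of 2.29 Å at the transition state. On this distance, the forecast of 2.20 Å for C7-C8 came out 0.09 Å too short, which counts as a hit. The other contact, between nitrogen and carbon, comes out with an N2-C1 distance of 2.46 Å. The forecast of 2.45 Å for N2-C1 came out 0.01 Å too short, which counts as a hit. For reference, the finished ring has a C7-C8 distance of 1.51 Å at the product end of the path and an N2-C1 distance of 1.48 Å.

How far the bonding has come is a separate question from distance, and it needs a convention: bond orders are Wiberg bond orders in the IAO basis and charges are IAO charges, at B3LYP-D3(BJ)/def2-SVP. By that count the calculation finds that C7-C8 has made 27% of its change in bond order at the transition state and that N2-C1 has made 21% of its change in bond order. For the pair, the two forming bonds have made 24% of their change in bond order on average. The bond within partner B is found with a C8-C1 bond order of 1.68, and in partner A the saddle point carries a C7-N6 bond order of 2.12 and an N6-N2 bond order of 1.48. As to where the saddle point lies along the path, the blind forecast that the transition state would be early holds: this is an early transition state.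

The energies come next, and their convention is stated once: barriers are counted from the separated molecules; unless something else is named they are given in electronic energy with zero-point energy, in the gas phase, at ωB97M-V/def2-TZVP//B3LYP-D3(BJ)/def2-SVP. The ring closure is computed with a -62.2 kcal/mol reaction energy in electronic energy with zero-point energy between the separate, relaxed molecules of the two sides at ωB97M-V/def2-TZVP//B3LYP-D3(BJ)/def2-SVP in the gas phase. A division of the electronic barrier into the cost of deforming each partner and the energy of their contact is available at the level of the geometry: the 11.3 kcal/mol of electronic energy to distort partner A, the 3.5 kcal/mol of electronic energy to distort partner B and the electronic interaction energy of -10.0 kcal/mol between them add up to the barrier of 4.8 kcal/mol in electronic energy above the separated molecules at B3LYP-D3(BJ)/def2-SVP in the gas phase. What is shown there belongs to that level alone. The height of the saddle point depends on the functional and basis set applied to the same geometries. At the low end of the methods tried stands a barrier in electronic energy with zero-point energy above the separated molecules at B3LYP-D3(BJ)/def2-SVP in the gas phase that comes to 6.3 kcal/mol. Another functional gives a barrier in electronic energy with zero-point energy above the separated molecules at M06-2X/def2-TZVP//B3LYP-D3(BJ)/def2-SVP in the gas phase that comes to 10.9 kcal/mol. The reference method of this discussion yields a barrier in electronic energy with zero-point energy above the separated molecules at ωB97M-V/def2-TZVP//B3LYP-D3(BJ)/def2-SVP in the gas phase that comes to 9.8 kcal/mol. Against that value, the blind forecast of 12.0 kcal/mol for the barrier in electronic energy with zero-point energy above the separated molecules at ωB97M-V/def2-TZVP//B3LYP-D3(BJ)/def2-SVP in the gas phase came out 2.2 kcal/mol too high.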